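Two dienes meet the same partner, `C[N:8]=[O:5]`, at its nitrogen-oxygen double bond. The diene `[CH2:4]=[CH:1][CH:9]=[CH2:2]` has only hydrogen on C4. In `[CH2:2]=[CH:9]/[CH:1]=[CH:4]/OC(C)=O`, an acetoxy group replaces one hydrogen on that carbon and is bonded to it through its ether-type oxygen. C4-N8 and C2-O5 are the new bonds, and they close the six-membered ring of `C[N:8]1[CH2:4][CH:1]=[CH:9][CH2:2][O:5]1` and of `CC(=O)O[C@H:4]1[CH:1]=[CH:9][CH2:2][O:5][N:8]1C`. C1-C9 rises to a double bond, while C4-C1, C9-C2 and N8-O5 each drop to a single bond. The acetoxy group therefore stands on an atom that gains a bond.

The forecaster reasoned that the barrier would depend on the readiness of the diene to give up electron density to the nitroso group. It expected the ether-type oxygen to donate a lone pair into the diene. The forecaster reasoned that the ester carbonyl would trim that donation. It judged that the donation should still outweigh the trimming, and it expected the acetoxy member to have the lower barrier by a gap that it put in figures.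

Unless something else is named, an energy here is an electronic energy at ωB97M-V/def2-TZVP on geometries from B3LYP-D3(BJ)/def2-SVP in the gas phase, and a barrier is counted from the separated molecules. On the direction of the effect, the blind forecast that the acetoxy member would have the lower barrier holds: the barrier in electronic energy above the separated molecules at ωB97M-V/def2-TZVP//B3LYP-D3(BJ)/def2-SVP in the gas phase for the acetoxy member, 11.8 kcal/mol, is lower than that for the hydrogen member, 13.8 kcal/mol. The blind forecast of 2.5 kcal/mol for the gap by which the acetoxy member would lie below the other, both barriers taken in electronic energy above the separated molecules at ωB97M-V/def2-TZVP//B3LYP-D3(BJ)/def2-SVP in the gas phase, came out 0.5 kcal/mol too large, which counts as a hit. Set side by side in the calculation, the barrier in electronic energy above the separated molecules at ωB97M-V/def2-TZVP//B3LYP-D3(BJ)/def2-SVP in the gas phase of the acetoxy member lies 2.0 kcal/mol below that of the hydrogen member.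

The transition states come next. In each member the reacting atoms form a ring of six atoms, and the arrangement is endo. The bond orders are of Wiberg's kind, in the IAO basis, at B3LYP-D3(BJ)/def2-SVP. The acetoxy group stands on C4. The bond to ask about is C4-N8, and then C2-O5. At the transition state of the hydrogen member, C4-N8 is further along than C2-O5. In the substituted case, at the transition state of the acetoxy member, C2-O5 is less advanced than C4-N8. The two members are about the same in the mean share of their change in bond order that the two forming bonds have made, the share of its change in bond order that C4-N8 has made, the share of its change in bond order that C2-O5 has made and the synchronicity, all at the transition state. As for the position along the path, the transition state is early in both members.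

The step ends at the closed rings, and there the reaction energy in electronic energy between the separate, relaxed molecules of the two sides at ωB97M-V/def2-TZVP//B3LYP-D3(BJ)/def2-SVP in the gas phase for the hydrogen member, -35.2 kcal/mol, is higher than that for the acetoxy member, -38.2 kcal/mol. For the method behind the geometries, the barrier in electronic energy above the separated molecules at B3LYP-D3(BJ)/def2-SVP in the gas phase for the acetoxy member, 2.9 kcal/mol, is lower than that for the hydrogen member, 4.5 kcal/mol.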